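I start with the drawing: `O=CC/[C:3]([CH2:2]C=O)=[O+:7]/[O-:1]>>O=CC/[C:3](=[CH:2]\C=O)[O:7][OH:1]`. C3 carries O7, and O7 carries O1. The drawing gives O7 a positive and O1 a negative formal charge. C2 sits next to C3. It bears an aldehyde group and the hydrogen H2. The other arm on C3 is a methylene group ending in a second aldehyde group. I see H2 on C2 in the reactant and on O1 in the product. So the H2-O1 bond forms and the H2-C2 bond breaks. C2-C3 rises to a double bond. C3-O7 drops to a single bond. As drawn, from left to right, this step is a 1,4-shift of a hydrogen from the syn alkyl group of a carbonyl oxide to its end oxygen.

How high should the barrier be? The forecaster reasoned that the aldehyde group on C2 should polarize the H2-C2 bond. It reasoned that this group should also stabilize the negative character developing on C2. The barrier should therefore be somewhat lower than for a plain alkyl case. The forecaster argued that conjugation of the new C2-C3 double bond with the aldehyde carbonyl should make the step more exothermic than an unactivated case. The forecaster concluded that the step should be clearly downhill.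

I need a convention before I quote a climb. Barriers are counted from the reactant at its lowest located minimum; unless something else is named they are given in electronic energy, in the gas phase, at ωB97M-V/def2-TZVP//B3LYP-D3(BJ)/def2-SVP. The calculation gives an 11.6 kcal/mol barrier in electronic energy above the reactant at its lowest located minimum at ωB97M-V/def2-TZVP//B3LYP-D3(BJ)/def2-SVP in the gas phase. The blind forecast of 15.0 kcal/mol for the barrier in electronic energy above the reactant at its lowest located minimum at ωB97M-V/def2-TZVP//B3LYP-D3(BJ)/def2-SVP in the gas phase came out 3.4 kcal/mol too high.

Now the kind of energy. Next comes a 9.0 kcal/mol barrier in electronic energy with zero-point energy above the reactant at its lowest located minimum at ωB97M-V/def2-TZVP//B3LYP-D3(BJ)/def2-SVP in the gas phase. Then I reach an 8.7 kcal/mol barrier in enthalpy above the reactant at its lowest located minimum at ωB97M-V/def2-TZVP//B3LYP-D3(BJ)/def2-SVP in the gas phase. Free energy brings a 9.3 kcal/mol barrier in free energy (harmonic, 1 atm) above the reactant at its lowest located minimum at ωB97M-V/def2-TZVP//B3LYP-D3(BJ)/def2-SVP in the gas phase. The low-mode treatment after Grimme gives each vibration an entropy between that of a harmonic oscillator and that of a free rotor, closer to the rotor the softer the vibration, while zero-point energy and enthalpy stay harmonic. That treatment brings me to a 9.2 kcal/mol barrier in free energy (low modes after Grimme, 1 atm) above the reactant at its lowest located minimum at ωB97M-V/def2-TZVP//B3LYP-D3(BJ)/def2-SVP in the gas phase. The standard state is the last switch of this kind. With it I get a 9.2 kcal/mol barrier in free energy (low modes after Grimme, 1 M) above the reactant at its lowest located minimum at ωB97M-V/def2-TZVP//B3LYP-D3(BJ)/def2-SVP in the gas phase.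

Now I keep the geometries and change the level. The barrier in electronic energy above the reactant at its lowest located minimum in the gas phase, always with the saddle point and the minima on both sides as optimised at B3LYP-D3(BJ)/def2-SVP, comes to 9.9 kcal/mol at B3LYP-D3(BJ)/def2-SVP, 12.3 kcal/mol at M06-2X/6-311+G(d,p), 11.9 kcal/mol at M06-2X/def2-TZVP, 12.5 kcal/mol at ωB97X-D/6-311+G(d,p) and 11.6 kcal/mol at ωB97M-V/def2-TZVP.

The medium comes last. Going from the gas phase to a conductor-like polarizable continuum model of acetonitrile at B3LYP-D3(BJ)/def2-SVP, in electronic energy, raises the barrier, counted from the reactant at its lowest located minimum, by 3.7 kcal/mol.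

Where does the step lead? The path closes with a -26.3 kcal/mol reaction energy in electronic energy between the minima at the two ends of the path at ωB97M-V/def2-TZVP//B3LYP-D3(BJ)/def2-SVP in the gas phase. I also note a -24.7 kcal/mol reaction energy in electronic energy between the separate, relaxed molecules of the two sides at ωB97M-V/def2-TZVP//B3LYP-D3(BJ)/def2-SVP in the gas phase. The blind forecast of -20.0 kcal/mol for the reaction energy in electronic energy between the separate, relaxed molecules of the two sides at ωB97M-V/def2-TZVP//B3LYP-D3(BJ)/def2-SVP in the gas phase came out 4.7 kcal/mol too high.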